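`OC(=O)c1cc(c2ccccc2n1)[C:8](=[CH2:5])c1ccc(cc1)OC.C1CCCC[CH:2]1`

The bond to make is C5-C2, in the step `OC(=O)c1cc(c2ccccc2n1)[C:8](=[CH2:5])c1ccc(cc1)OC.C1CCCC[CH:2]1>>[CH:2]1([CH2:5][C:8](c2cc(C(=O)O)nc3c2cccc3)c2ccc(cc2)OC)CCCCC1`. No bond is drawn as breaking. C5-C8 turns into a single bond.

What happens here is an addition of a carbon radical to the methylene end of a vinyl arene.

Now look at what stands around those atoms. C5 is the methylene carbon of the substrate and carries two hydrogens. Its neighbour C8 holds a methoxyphenyl ring and a quinoline ring with a carboxylic acid group. C2 is the radical carbon of the cyclohexyl radical, bonded to two ring carbons and one hydrogen. In the product, C8 carries the unpaired electron, and C5 links it to C2.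

For a synthetic chemist, the practical questions come next. How close do the two carbons get at the saddle point? Does C5-C8 there look like the double bond or like the single bond?

The optimised structure shows C5-C2 at 2.36 Å at the saddle, beside C5-C8 measuring 1.36 Å in the transition structure. For comparison, the calculation pairs C5-C8 measuring 1.33 Å at the path's start with C5-C8 measuring 1.50 Å at the end of the path. The finished new bond shows C5-C2 of length 1.55 Å at the path's end.

And what does it cost to reach that structure? Energies here keep to one setting: the zero is the partners' complex, with gas-phase electronic energy.

Behind geometries and energies stands OrbMol v2, which is a neural network potential.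

The climb comes out as a barrier of 3.7 kcal/mol. Where does the step finish? The answer is a reaction energy of -31.2 kcal/mol, between the two end minima. The start is one located arrangement of the partners, in one conformer, which need not be the lowest. The potential stands in for ωB97M-V/def2-TZVPD.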